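Two new bonds have to be made in `Br[c:8]1o[cH:2][cH:3][cH:7]1.CC(=O)OC[CH:9]=[O:5]>>CC(=O)OC[C@@H:9]1[C@@:8]2(Br)O[C@H:2]([CH:3]=[CH:7]2)[O:5]1`: C8-C9 and C2-O5. None breaks as drawn. C9-O5 drops to a single bond, as do C8-C7 and C3-C2, and C7-C3 rises to a double bond. C8 keeps its bromine and C9 keeps the acetoxymethyl group, while O5, the carbonyl oxygen of the aldehyde end, ends up bonded to C2. The step drawn here, read from left to right, is a hetero-Diels-Alder reaction of a diene with a heterodienophile.

The saddle point and the minima on both sides were optimised at B3LYP-D3(BJ)/def2-SVP in the gas phase; every other level is a single point on those geometries. At the saddle point the reacting atoms form a ring of six atoms, and the arrangement is endo, with acetoxymethyl as the reference group. Two questions stay open. How high is the barrier of this one saddle point at each level? And how far does each single point stand from the level of the geometry?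

Energies are given in electronic energy at B3LYP-D3(BJ)/def2-SVP in the gas phase and a barrier is counted from the separated molecules, unless something else is named. For the step drawn here, the calculation finds a barrier that comes to 18.2 kcal/mol above the separated molecules, in electronic energy at B3LYP-D3(BJ)/def2-SVP in the gas phase. The first single point yields a barrier that comes to 17.9 kcal/mol above the separated molecules, in electronic energy at M06-2X/6-31G(d)//B3LYP-D3(BJ)/def2-SVP in the gas phase. The second single point comes out with a barrier that comes to 20.5 kcal/mol above the separated molecules, in electronic energy at ωB97X-D/def2-SVP//B3LYP-D3(BJ)/def2-SVP in the gas phase.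

Now the two sides of the step. The optimised structures carry a 0.3 kcal/mol reaction energy between the separate, relaxed molecules of the two sides, in electronic energy at B3LYP-D3(BJ)/def2-SVP in the gas phase. The first single point assigns the step a -6.8 kcal/mol reaction energy between the separate, relaxed molecules of the two sides, in electronic energy at M06-2X/6-31G(d)//B3LYP-D3(BJ)/def2-SVP in the gas phase. The second single point assigns it a -2.8 kcal/mol reaction energy between the separate, relaxed molecules of the two sides, in electronic energy at ωB97X-D/def2-SVP//B3LYP-D3(BJ)/def2-SVP in the gas phase.

Back to the barrier: what separates each single point from the level of the geometry? For the first single point, in electronic energy in the gas phase, the change from B3LYP-D3(BJ)/def2-SVP to M06-2X/6-31G(d)//B3LYP-D3(BJ)/def2-SVP moves the barrier, counted from the separated molecules, by 0.3 kcal/mol: the two values count as about the same. For the second, in electronic energy in the gas phase, the change from B3LYP-D3(BJ)/def2-SVP to ωB97X-D/def2-SVP//B3LYP-D3(BJ)/def2-SVP raises the barrier, counted from the separated molecules, by 2.3 kcal/mol.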